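A: The first reaction is `N[CH:4](O)[O:1][CH:7]=O>>N[C:4](O)=[O:1].O=[CH2:7]`, and the second reaction is `N[NH:12][NH:2][CH2:6][CH:10]=O>>[NH:2]=[CH2:6].N[NH:12][CH:10]=O`.

B: Which barrier is the higher in electronic energy and in free energy, that of the formate ester shedding formaldehyde or that of the three-nitrogen aldehyde shedding methanimine?

A: We start from the drawings and take each reaction in turn.

B: Take the first reaction. Name what C4 carries.

A: C4 carries four substituents: an amino group, a hydroxy group, H4 and O1. O1 leads on to C7, and C7 is a formyl carbon, bonded to hydrogen and doubly bonded to oxygen. I propose to read the molecule as a formate ester of a carbon that holds an amino group and a hydroxy group at once.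

B: H4 sits on C4 at the start. Trace it.

A: H4 moves across to C7. C7-H4 forms and C4-H4 breaks. In the same step C7-O1 breaks and C4-O1 rises to a double bond. C4, H4, C7 and O1 make up a ring of four atoms at the transition state.

B: Say what stands at the end around C4 and around C7.

A: Around C4 stands carbamic acid: the amino group and the hydroxy group are still in place, and O1 is now a carbonyl oxygen. Around C7 stands formaldehyde: the formyl group has taken up H4 and kept its carbon-oxygen double bond.

B: The second reaction now. Walk me down the chain from the terminal amino group to C10.

A: The terminal amino group is joined to N12, N12 to N2, N2 to C6, and C6 to C10. N12 and N2 bear hydrogen, C6 is a methylene carbon, and C10 is a formyl carbon. I read the molecule as an aldehyde that carries a chain of three nitrogens on its methylene carbon.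

B: Trace N12 in the same way as H4 in the ester.

A: N12 moves across to C10, with the terminal amino group still on it. N12-C10 forms and N12-N2 breaks. In the same step C6-C10 breaks and C6-N2 rises to a double bond. N12, C10, C6 and N2 make up a ring of four atoms at the transition state.

B: Say what stands at the end around N2 and around C10.

A: Around N2 stands methanimine, with N2 and C6 joined by a double bond. Around C10 stands formyl hydrazine: the formyl group now sits on N12 and keeps its carbon-oxygen double bond.

B: Now the hydrogens, atom by atom, in the ester.

A: They sit on the amino nitrogen, on the hydroxy oxygen, on C4 and on C7. Of these, H4 alone changes its partner.

B: And the hydrogens on C6 and on the nitrogens of the aldehyde?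

A: They sit on the three nitrogens, on C6 and on C10, and every one of them keeps its partner.

B: Set the two side by side at the formyl groups.

A: Each reaction starts with a formyl group and ends with that carbon-oxygen double bond intact. Each ends with one new double bond at carbon: to oxygen in the first reaction, to nitrogen in the second. The ester holds three oxygens and one nitrogen; the aldehyde holds three nitrogens and one oxygen. Across the two drawings, in the first reaction a hydrogen is among the atoms whose bonds form or break, in the second reaction none is; both start from one molecule and end as more than one; the two are paired because their electronic barriers lie within 5.0 kcal/mol, their heavy atoms within three, they share no molecule and are not of one class. All barriers here stand at ωB97M-V/def2-TZVP on geometries from B3LYP-D3(BJ)/def2-SVP in the gas phase; each barrier is counted from the minimum at the reactant end of the path. Zero-point and thermal terms come from a frequency calculation at B3LYP-D3(BJ)/def2-SVP, at 298.15 K. For the first reaction, in kcal/mol: 56.6 in electronic energy, 52.9 with zero-point energy, 52.7 as an enthalpy, 53.4 as a free energy (harmonic, 1 atm), 53.3 as a free energy (low modes after Grimme, 1 M). For the second reaction, in kcal/mol: 60.7 in electronic energy, 58.8 with zero-point energy, 58.6 as an enthalpy, 59.4 as a free energy (harmonic, 1 atm), 59.2 as a free energy (low modes after Grimme, 1 M). From 1 atm to 1 M neither free-energy barrier moves: in each reaction one species becomes one saddle point. The low modes' treatment after Grimme moves the first reaction's barrier by about 0.0 and the second's by about -0.2 kcal/mol in the last step, apart from the standard state. The second reaction's barrier is the higher in both: by 4.1 kcal/mol in electronic energy and by 5.9 kcal/mol in free energy (low modes after Grimme, 1 M), a gap wider by 1.8 kcal/mol. Zero-point energy gives -1.8, the step to enthalpy 0.0, the step to free energy -0.1 and the last step +0.1 kcal/mol to the first reaction's barrier less the second's; a plus raises the first reaction's barrier against the second's. The largest of the four parts is that of zero-point energy; among pairs of this kind (a hydrogen at the changing bonds in one reaction alone; both from one molecule to more than one) chosen as this one is, computed alike, in which one step leads at all, it is that step in 81 of every 100. With zero-point energy the first reaction's barrier changes by -3.7 and the second reaction's by -1.9 kcal/mol: the lower step is the first reaction's.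

B: C4-H4 joins H4 to the carbon that also bears the amino group, the hydroxy group and O1.

A: Before anything changes the first reaction has five bonds to hydrogen as drawn, the second seven. Above 2,500 cm-1 the first reaction has five modes in the reactant and four at the saddle point, the second seven and seven; in both the first count equals the number of bonds to hydrogen atoms; in the first reaction one bond to hydrogen breaks, C4-H4, and one such mode is missing at the saddle point; in the second reaction none breaks and none is missing. The modes above 2,500 cm-1 move the first reaction's barrier by -4.4 and the second's by +0.3 kcal/mol: the first reaction's part is the lower; all other modes together move the first's by +0.7 and the second's by -2.2 kcal/mol. As in 82 of 100 pairs of this kind, the reaction with a hydrogen among the atoms whose bonds form or break has the lower zero-point step; this share is counted over all pairs of the kind, and asks only which zero-point step is the lower. In the first reaction one stretch of a bond to hydrogen, a mode above 2,500 cm-1, is there in the reactant and not at the saddle point: that of the bond that breaks; its zero-point energy comes off the barrier; of the gap of 4.7 kcal/mol that the modes above 2,500 cm-1 put between the two zero-point steps, all other modes together close 2.9 kcal/mol again.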